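`[N-:9]=[N+:3]=[O:4].C=CCOC(=O)[CH:7]=[CH2:2]`

How far along its path does the saddle point of this step lie, how does that go with the reaction energy, and where does the step stand among its like?

The ring of atoms in which the bonds change holds five atoms at the saddle point, O4, N3, N9, C7 and C2, and the ester carbonyl group there is s-cis to the reacting double bond beside it; the reaction as drawn is `[N-:9]=[N+:3]=[O:4].C=CCOC(=O)[CH:7]=[CH2:2]>>C=CCOC(=O)[C@H:7]1[N:9]=[N:3][O:4][CH2:2]1`.

The step drawn here, read from left to right, is a 1,3-dipolar cycloaddition of nitrous oxide to an alkene.

The dipole, `[N-:9]=[N+:3]=[O:4]`, is nitrous oxide: an open chain of three atoms with N3 in the middle, N9 at one end and O4 at the other. As drawn, N3 has a double bond to each neighbour, N9 bears a negative formal charge, N3 bears a positive one, and O4 bears none. No group sits on this chain.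

The alkene, `C=CCOC(=O)[CH:7]=[CH2:2]`, is allyl acrylate, and it holds two carbon-carbon double bonds. The one that reacts lies between C7 and C2. C2 is a methylene end, with two hydrogens and no other group. C7 bears one hydrogen and the carbonyl carbon of the ester group, so the ester group stands directly on a reacting atom. The oxygen of that ester group bears the allyl group, whose own double bond carries no label and is drawn unchanged in the product.

Two bonds form, and none is drawn as breaking. O4 goes to the methylene end: O4-C2 forms. N9 goes to the carbon that bears the ester group: N9-C7 forms. O4-N3 drops to a single bond, and C2-C7 drops to a single bond. N9 and N3 stay joined, with a double bond drawn on each side of the arrow.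

The product, `C=CCOC(=O)[C@@H:7]1[CH2:2][O:4][N:3]=[N:9]1`, has one ring of five atoms: two carbons, two nitrogens and one oxygen, in the sequence C7, N9, N3, O4, C2. It has no formal charges. C2 is now a ring methylene bonded to oxygen. C7 bears the ester group and one hydrogen, and it is drawn as a stereocentre. The ester group and the allyl group come through whole.

How far have O4-C2 and N9-C7 come at the saddle point of this path, traced from there down to both ends?

Energies are electronic, at B3LYP-D3(BJ)/def2-SVP in the gas phase, counted from the complex of the two partners; how far a bond has come means the share made of its change in Wiberg bond order between the path's two ends. 27.0 kcal/mol up to the saddle point, +0.2 kcal/mol from end to end of the path. The saddle point has O4-C2 at 1.98 Å (bond order 0.40) and N9-C7 at 2.06 Å (bond order 0.41). 43%: so far, on the mean, the two forming bonds have come at the saddle point; over 71 steps of the class, computed alike, the median is 42%, and the middle eight tenths run from 39% to 46%: this step lies inside that span. Cut in two at their median reaction energy, +0.9 kcal/mol, these steps part so: the half with the lower reaction energies has its saddle points at a median of 40%, the other half at 44%: in this class the bonds have come less far at the saddle points of the steps with the lower reaction energies; this step is of the half with the lower reaction energies. Its class beside two others computed alike, in the order of their median reaction energies; each gives that median and the median of how far the bonds have come at the saddle points: 3,848 steps of the kind a Diels-Alder reaction: -34.9 kcal/mol, 35%; 43 steps of the kind a retro-Diels-Alder loss of an alkene from a bicyclooctadiene to an arene: -10.3 kcal/mol, 50%; this step's own class, 71 steps: +0.9 kcal/mol, 42%. For steps of this kind ωB97M-V/def2-TZVP puts the reaction energy about 6 kcal/mol lower than B3LYP-D3(BJ)/def2-SVP does, which would make it about -6 kcal/mol for this step. Whether the step is uphill or downhill therefore depends on the level. At ωB97M-V/def2-TZVP the median reaction energy for this step's class would be about -5 kcal/mol in place of +0.9 kcal/mol, so over half of the steps counted for it are downhill, not uphill.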